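The step is drawn as `COC(=O)[CH:5]=[N+:2]=[N-:7].c1ccc(N=[C:6]=[S:8])cc1>>COC(=O)[C@@H:5]1[N:2]=[N:7][S:8]/[C:6]1=N/c1ccccc1`. C5 carries one hydrogen and the methyl ester group, and it is bonded to N2, which leads on to the terminal N7. C6 is double-bonded to S8 and also to the nitrogen that bears the phenyl ring. Partner A is `COC(=O)[CH:5]=[N+:2]=[N-:7]`, which bears N2, C5 and N7, and partner B is `[S:8]=[C:6]=Nc1ccccc1`, which bears C6 and S8.

The step drawn here, read from left to right, is a 1,3-dipolar cycloaddition of a diazo compound to an isothiocyanate.

Which bonds have to change? Two bonds form, C5-C6 and N7-S8, and the new ring holds five atoms: C5, N2, N7, S8 and C6. C5-N2 drops to a single bond, and C6-S8 drops to a single bond. N2-N7 is drawn double on both sides. The ester group and the phenyl ring stay outside the new ring, and the nitrogen with the phenyl ring stays double-bonded to C6.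

Does the path stop at an intermediate between the two ends? The path has a single stage.

How long are the new bonds at the saddle point? The optimised structure has C5-C6 at 1.96 Å and N7-S8 at 2.60 Å at the transition state. For scale, the finished ring has C5-C6 at 1.54 Å at the product end of the path and N7-S8 at 1.81 Å.

Which of the two new bonds has come further? The bond orders are of Wiberg's kind, in the IAO basis and the charges are IAO charges, at B3LYP-D3(BJ)/def2-SVP. In the calculation, the bond order of C5-C6 at the transition state, 0.50, is larger than that of N7-S8, 0.28. C5-C6 has covered 52% of the way to its product bond order at the transition state, and N7-S8 has covered 29% of the way to its product bond order. Along the path N7-S8 lags behind C5-C6, with a synchronicity of 0.72 at the transition state. The bonds already present in the partners show a C5-N2 bond order of 1.14 at the transition state, a C6-S8 bond order of 1.50 and an N2-N7 bond order of 2.41.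

Where between reactant and product does this point lie? The two forming bonds have made 41% of their change in bond order on average, and the transition state is central.

Which partner supplies electrons on the way there? Partner A has given up 0.22 e of charge at the transition state, and partner B has taken up 0.22 e of charge at the transition state. On the carbon of partner A that joins C6, the calculation has C5 with a charge of -0.29 e at the reactant end of the path and C5 with a charge of -0.17 e at the transition state.

How high is the barrier, and where does the step end? For the energies, read every energy as electronic energy at ωB97M-V/def2-TZVP on geometries from B3LYP-D3(BJ)/def2-SVP in the gas phase unless the sentence names something else, and every barrier as measured from the complex of the two partners. The climb to the saddle point comes out as a 31.0 kcal/mol barrier in electronic energy above the complex of the two partners at ωB97M-V/def2-TZVP//B3LYP-D3(BJ)/def2-SVP in the gas phase. The ring product then stands at a reaction energy of -0.4 kcal/mol in electronic energy between the minima at the two ends of the path at ωB97M-V/def2-TZVP//B3LYP-D3(BJ)/def2-SVP in the gas phase.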